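The forecaster thought first of a four-center closure between two double bonds. Let us draw what it saw. On the board we have `C[C:8](O)=[O:7].N=[C:9]=[O:5]>>C[C:8]1(O)[O:5][C:9](=N)[O:7]1`, and partner A is `C[C:8](=[O:7])O`, which bears O7 and C8, and partner B is `N=[C:9]=[O:5]`, which bears O5 and C9. From the drawing alone we can read the bookkeeping: C8-O5 forms, O7-C9 forms, and the four reacting atoms close a ring of four. C8 keeps its methyl and hydroxyl groups, and C9 keeps its exocyclic nitrogen.

Now the reasoning toward the geometry. The forecaster reasoned that a synchronous closure of such a ring would be unfavorable. It expected O7 to act as a lone-pair donor toward C9, which it judged to be strongly electrophilic. The forecaster pictured O5 as a poor nucleophile that would close onto C8 only belatedly. It also held that both new bonds should be partly made at the saddle point, since it expected no stable charge-separated intermediate in the gas phase. Its two guessed distances should be read against that background, with a tighter contact expected at O7-C9 than at C8-O5.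

Then the energy. The forecaster argued that both partners would give up their stabilization by delocalization on entering the small ring. It expected the step to be strongly uphill for that reason, and it expected a high barrier. The forecaster inferred that a strongly uphill step should place its transition state late, with a geometry that would already look like the ring.

So much for the view from the structures; we turn to the calculation, geometry before energy. As for the course of the path, the path has a single stage. At the saddle point the calculation gives C8-O5 at 1.94 Å and O7-C9 at 1.65 Å at the transition state. For reference, the closed ring shows C8-O5 measuring 1.45 Å at the product end of the path and O7-C9 measuring 1.37 Å.

Before we ask how far the bonds have come, a word on definitions: charges are IAO charges and bond orders are Wiberg bond orders in the IAO basis, at B3LYP-D3(BJ)/def2-SVP. By that yardstick, C8-O5 stands at 35% of its change in bond order at the transition state, and O7-C9 stands at 55% of its change in bond order. For the pair, on average the two forming bonds stand at 45% of their change in bond order.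

Now we need heights, and here is our convention: energies are given in electronic energy at ωB97M-V/def2-TZVP//B3LYP-D3(BJ)/def2-SVP in the gas phase, unless something else is named, and a barrier is counted from the complex of the two partners. The calculation gives a barrier of 48.3 kcal/mol in electronic energy above the complex of the two partners at ωB97M-V/def2-TZVP//B3LYP-D3(BJ)/def2-SVP in the gas phase. For the step as a whole it gives a reaction energy of 24.7 kcal/mol in electronic energy between the minima at the two ends of the path at ωB97M-V/def2-TZVP//B3LYP-D3(BJ)/def2-SVP in the gas phase.

Where does the cost sit? We can split the climb into bending each partner and letting the bent partners interact. In that split, the 14.5 kcal/mol of electronic energy to distort partner A, the 24.5 kcal/mol of electronic energy to distort partner B and the electronic interaction energy of 1.3 kcal/mol between them add up to the barrier of 40.3 kcal/mol in electronic energy above the separated molecules at B3LYP-D3(BJ)/def2-SVP in the gas phase.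

That leaves us to go through the guesses one at a time, beginning with the two distances. On the bond to C8: the blind forecast of 2.05 Å for C8-O5 at the transition state came out 0.11 Å too long, which counts as a hit. On the bond to C9: the forecast of 1.70 Å for O7-C9 came out 0.05 Å too long, which counts as a hit. On the place of the saddle point along the path: the blind forecast that the transition state would be late does not hold: the transition state is central. On the height of the climb: the blind forecast of 38.0 kcal/mol for the barrier in electronic energy above the complex of the two partners at ωB97M-V/def2-TZVP//B3LYP-D3(BJ)/def2-SVP in the gas phase came out 10.3 kcal/mol too low.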